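Which groups sit on or next to the reacting atoms in `Cl[C:2]1=[CH:9]C[CH:5]=[CH:8]1.CC/[CH:6]=[N:4]/C>>CC[C@H:6]1[C@H:9]2C[C@H:5]([CH:8]=[C:2]2Cl)[N:4]1C`? In the ring on the left, chlorine sits on C2, an inner carbon of the diene, and C2 is bonded to C9, one end of that diene. The other end, C5, carries only hydrogen, and a methylene group links C5 and C9 in a five-membered ring. In the other molecule, an ethyl group sits on C6 and a methyl group on N4.

The step drawn here, read from left to right, is a hetero-Diels-Alder reaction of a diene with a heterodienophile.

What has to change? Two bonds form, C9-C6 and C5-N4. C6-N4 drops to a single bond, as do C9-C2 and C8-C5, and C2-C8 rises to a double bond. At the saddle point the reacting atoms form a ring of six atoms, and its shape is exo.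

Where do the geometries come from? The saddle point and the minima on both sides were optimised at B3LYP-D3(BJ)/def2-SVP, and every other level is a single point on those geometries. A sceptic now has two questions about any barrier quoted for this step. How far does the number shift with the level, and what is it at each one? Unless something else is named, barriers are counted from the separated molecules and given in electronic energy, in the gas phase, at B3LYP-D3(BJ)/def2-SVP.

Take the shifts in turn. With the basis set kept and another functional in place, from B3LYP-D3(BJ)/def2-SVP to PBE0-D3(BJ)/def2-SVP//B3LYP-D3(BJ)/def2-SVP the barrier, counted from the separated molecules, falls by 2.6 kcal/mol; both barriers are in electronic energy in the gas phase. For the second single-point level, with its own functional and its own basis set, from B3LYP-D3(BJ)/def2-SVP to ωB97X-D/6-311+G(d,p)//B3LYP-D3(BJ)/def2-SVP the barrier, counted from the separated molecules, rises by 4.8 kcal/mol; both barriers are in electronic energy in the gas phase.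

What, then, is the barrier itself at each level? On the geometries optimised at B3LYP-D3(BJ)/def2-SVP, the saddle point's and those of the minima on both sides, the barrier in electronic energy above the separated molecules in the gas phase comes to 19.3 kcal/mol at B3LYP-D3(BJ)/def2-SVP, 16.7 kcal/mol at PBE0-D3(BJ)/def2-SVP and 24.1 kcal/mol at ωB97X-D/6-311+G(d,p).

The same doubt extends to the two ends of the step: what reaction energy belongs to each level? The calculation finds a -17.1 kcal/mol reaction energy between the separate, relaxed molecules of the two sides, in electronic energy at B3LYP-D3(BJ)/def2-SVP in the gas phase. Next comes a -26.4 kcal/mol reaction energy between the separate, relaxed molecules of the two sides, in electronic energy at PBE0-D3(BJ)/def2-SVP//B3LYP-D3(BJ)/def2-SVP in the gas phase. The third entry is a -19.3 kcal/mol reaction energy between the separate, relaxed molecules of the two sides, in electronic energy at ωB97X-D/6-311+G(d,p)//B3LYP-D3(BJ)/def2-SVP in the gas phase.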